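Which bonds change in the step `C[C:6]1(N)[C:1](=O)[NH:4][CH2:2]1>>C[C:6](N)=[CH2:2].O=[C:1]=[NH:4]`, and what barrier does it carry?

C6-C1 and C2-N4 are the two bonds that have to break, and C6-C2 and N4-C1 each rise to a double bond. A class means here the same pattern of bonds that form, break or change their order, between the same elements; its members are steps of two public data sets, computed anew.

The reactant `C[C:6]1(N)[CH2:2][NH:4][C:1]1=O` is a single molecule, a lactam with a ring of four atoms that runs C6, C1, N4, C2 and back to C6; with its labels it reads `C[C:6]1(N)[C:1](=O)[NH:4][CH2:2]1`. C6 is a quaternary carbon: it bears a methyl group and an amino group besides its ring bonds to C1 and C2. C1 is the carbonyl carbon of the lactam, doubly bonded to its oxygen and joined to C6 and N4. N4 is the ring nitrogen, carries one hydrogen and links C1 to C2. C2 is a methylene carbon between N4 and C6.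

All four ring bonds are on the list of bonds that change, and nothing outside the ring is. The methyl group, the amino group, the carbonyl oxygen and the hydrogens on C2 and N4 stay on the atoms that bear them in the reactant. The two bonds that break lie opposite each other in the ring. One fragment holds C6 and C2, the other C1 and N4. At the saddle point the reacting atoms C6, C1, N4 and C2 form a ring of four atoms.

The products are two molecules: the enamine `[CH2:2]=[C:6](C)N`, with its new double bond C6-C2 and a terminal methylene at C2, and isocyanic acid `[NH:4]=[C:1]=O`, with its new double bond N4-C1 beside the carbonyl bond at C1.

The geometries come from B3LYP-D3(BJ)/def2-SVP; the barriers, electronic energies in the gas phase, count from the minimum at the reactant end of the path. From B3LYP/def2-SVP to B3LYP-D3(BJ)/def2-SVP this step's barrier goes from 53.2 kcal/mol to 52.6 kcal/mol: by -0.6 kcal/mol. Among the 85 steps of its class computed alike the median move is -0.5 kcal/mol; between -0.8 kcal/mol and +0.1 kcal/mol lie eight of ten: this step lies inside that span. Between B3LYP/def2-SVP and B3LYP-D3(BJ)/def2-SVP the class's median move is small, -0.5 kcal/mol: on a next step of this class computed alike it is the allowance that counts: 0.6 kcal/mol around the barrier at B3LYP/def2-SVP with the median added, as in eight of ten or more of these steps. For this step the sum is 52.7 kcal/mol and the barrier at B3LYP-D3(BJ)/def2-SVP 52.6 kcal/mol: 0.1 kcal/mol apart, within the allowance; with nothing added the two barriers lie 0.6 kcal/mol apart; this step is itself among the 85 steps counted.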